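A: The forecaster saw the structures, the bonds that change, the level and the medium. It saw no number of the calculation.

B: Then show me what it saw.

A: The step as drawn is `CC(C)[C:3](/[CH:4]=[N:6]/C)=[C:5](\C)[CH3:8]>>CC(C)/[C:3](=[CH:4]/[NH:6]C)[C:5](C)=[CH2:8]`.

A: As drawn, from left to right, this step is a [1,5] sigmatropic shift of hydrogen from a methyl group, cis to the imine carbon and facing the lone pair of nitrogen, to the nitrogen of a 1-azadiene, giving a dienamine.

B: What can be read off the drawing alone?

A: C3 carries the isopropyl group and is double-bonded to C5. C5 carries two methyl groups, and one of them is C8, which holds H8. C4 is double-bonded to N6, and N6 carries a methyl group. The atoms C8, C5, C3, C4 and N6 make a chain of five, and H8 moves from one end of it to the other. The H8-C8 bond breaks and the H8-N6 bond forms. C8-C5 and C3-C4 each rise to a double bond, while C5-C3 and C4-N6 each drop to a single bond.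

B: Where did the forecaster think the cost would lie?

A: The forecaster reasoned that the cost would lie in breaking a carbon-hydrogen bond within a cyclic arrangement. It reasoned that nitrogen at the accepting end should lower the barrier somewhat, since its lone pair and electronegativity would stabilise the partial negative charge developing there, though it was mistaken about the lone pair: of the two, only electronegativity stabilises such a charge. It thought the isopropyl group and the methyl groups would be mostly spectators.

B: And the position of the transition state along the path?

A: The forecaster judged that neither end would be strongly favoured, and that this should place the transition state near the middle of the path.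

B: What did that suggest for the two distances to hydrogen?

A: The forecaster pictured the hydrogen shared nearly evenly between carbon and nitrogen. It expected both distances to be stretched well beyond their equilibrium values. H8-N6 should be a little shorter than H8-C8 because a nitrogen-hydrogen bond should be intrinsically shorter than a carbon-hydrogen bond.

B: Now the calculation. How high is the climb?

A: What follows is electronic energy with zero-point energy at ωB97M-V/def2-TZVP on geometries from B3LYP-D3(BJ)/def2-SVP in the gas phase wherever nothing else is named, with each barrier counted from the minimum at the reactant end of the path. The calculation gives a 25.1 kcal/mol barrier in electronic energy with zero-point energy above the minimum at the reactant end of the path at ωB97M-V/def2-TZVP//B3LYP-D3(BJ)/def2-SVP in the gas phase. The blind forecast of 33.0 kcal/mol for the barrier in electronic energy with zero-point energy above the minimum at the reactant end of the path at ωB97M-V/def2-TZVP//B3LYP-D3(BJ)/def2-SVP in the gas phase lies 7.9 kcal/mol over the calculated value.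

B: What separates reactant from product?

A: The computed value is a reaction energy of 3.7 kcal/mol in electronic energy with zero-point energy between the minima at the two ends of the path at ωB97M-V/def2-TZVP//B3LYP-D3(BJ)/def2-SVP in the gas phase.

B: Take the carbon side of the migrating hydrogen next.

A: The carbon side opens with an H8-C8 distance of 1.10 Å at the reactant end of the path. Next comes an H8-C8 distance of 1.40 Å at the transition state. The forecast of 1.42 Å for H8-C8 is 0.02 Å longer than the calculated value and counts as a hit.

B: And the nitrogen side?

A: The nitrogen side has an H8-N6 distance of 1.02 Å at the product end of the path. Against that stands an H8-N6 distance of 1.31 Å at the transition state. The forecast of 1.33 Å for H8-N6 is 0.02 Å longer than the calculated value and counts as a hit.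

B: Distances are one measure. What about the bonding itself?

A: The bond orders are of Wiberg's kind, in the IAO basis and the charges are IAO charges, at B3LYP-D3(BJ)/def2-SVP. The optimised structure has an H8-C8 bond order of 0.44 at the transition state and an H8-N6 bond order of 0.45. H8-C8 has covered 54% of the way to its product bond order, and H8-N6 has covered 51% of the way to its product bond order. H8-C8 and H8-N6 are about equally far along at the transition state.

B: What of the chain between the two ends?

A: One pair of its bonds shows a C8-C5 bond order of 1.32 at the transition state and a C3-C4 bond order of 1.32. The other pair shows a C5-C3 bond order of 1.42 and a C4-N6 bond order of 1.53.

B: And the transition state as a whole?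

A: The two forming and breaking bonds have made 52% of their change in bond order on average. The path has a single stage. The blind forecast that the transition state would be central holds: the transition state is central.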